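The forecaster saw the structures, the bonds that change, the level, the medium and the question, and it saw no number from the calculation. The step as drawn is `c1cc([CH:10]=[CH2:7])cs1.CC(C)[C:8](=[O:1])[O:4][OH:6]>>c1cc([C@H:10]2[CH2:7][O:6]2)cs1.CC(C)[C:8]([OH:1])=[O:4]`. The step drawn here, read from left to right, is an epoxidation of an alkene by a peracid (the Prilezhaev reaction). Partner A is `[CH2:7]=[CH:10]c1ccsc1`, which bears C7 and C10, and partner B is `CC(C)[C:8](=[O:1])[O:4][OH:6]`, which bears O1, O4, H6, O6 and C8.

C7 is the methylene end of the vinyl group, and C10 carries the thiophene ring. C8 carries the isopropyl group and the carbonyl oxygen O1, and O4 links C8 to O6, which bears H6. Three bonds form, C7-O6, C10-O6 and H6-O1, and two break, O6-H6 and O6-O4. As drawn, C7-C10 drops to a single bond, O4-C8 rises to a double bond and C8-O1 drops to a single bond.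

The forecaster reasoned that the thiophene ring would push electrons into the vinyl group, and that this should ease the attack on the double bond. Some conjugation would have to be given up along the way. The forecaster judged that the isopropyl group would neither help nor hinder the peroxide. The cost of bringing two molecules together was expected to add to the barrier in free energy. The oxygen-oxygen bond should be stretched at the transition state and still unbroken. The forecaster reasoned that the proton should have hardly left O6 at that point, since the hydrogen shift should come after the oxygen transfer. The forecaster concluded that this would make the transition state early.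

Now to the climb itself. Energies are given in free energy (harmonic, 1 M) at ωB97M-V/def2-TZVP//B3LYP-D3(BJ)/def2-SVP in the gas phase, unless something else is named, and a barrier is counted from the separated molecules. The saddle point comes with a barrier in electronic energy above the separated molecules at B3LYP-D3(BJ)/def2-SVP in the gas phase that comes to 12.7 kcal/mol. For the free energy, on the geometries optimised at B3LYP-D3(BJ)/def2-SVP, the saddle point's and those of the minima on both sides, the barrier in free energy (harmonic, 1 M) above the separated molecules in the gas phase comes to 21.2 kcal/mol at B3LYP-D3(BJ)/def2-SVP, 23.0 kcal/mol at B3LYP/6-31G(d), 19.6 kcal/mol at B3LYP-D3(BJ)/6-31G(d), 32.1 kcal/mol at ωB97X-D/def2-SVP and 33.8 kcal/mol at ωB97M-V/def2-TZVP. The blind forecast of 25.0 kcal/mol for the barrier in free energy (harmonic, 1 M) above the separated molecules at ωB97M-V/def2-TZVP//B3LYP-D3(BJ)/def2-SVP in the gas phase was 8.8 kcal/mol too low. The step as a whole ends with a -45.5 kcal/mol reaction energy in free energy (harmonic, 1 M) between the separate, relaxed molecules of the two sides at ωB97M-V/def2-TZVP//B3LYP-D3(BJ)/def2-SVP in the gas phase.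

Next comes the price of bending each molecule into its saddle-point shape: the electronic distortion energy of partner A at B3LYP-D3(BJ)/def2-SVP in the gas phase, 3.6 kcal/mol, is smaller than that of partner B, 24.5 kcal/mol. Against that price stands an electronic interaction energy of -15.3 kcal/mol between the two distorted partners at the transition state at B3LYP-D3(BJ)/def2-SVP in the gas phase.

By bond order is meant the Wiberg bond order in the IAO basis, by charge the IAO charge, at B3LYP-D3(BJ)/def2-SVP. Between the frontier orbitals of the two molecules, the gap from the HOMO of partner A to the LUMO of partner B at B3LYP-D3(BJ)/def2-SVP, 5.8 eV, is smaller than the gap from the HOMO of partner B to the LUMO of partner A at B3LYP-D3(BJ)/def2-SVP, 6.7 eV. Partner A has given up 0.32 e of charge at the transition state, and partner B has taken up 0.32 e of charge at the transition state.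

Then the geometry, beginning with the peroxide link, which shows an O6-O4 distance of 1.43 Å at the reactant end of the path and an O6-O4 distance of 1.83 Å at the transition state. The forecast of 1.87 Å for O6-O4 was 0.04 Å too long, which counts as a hit. The proton's link to its old oxygen shows an O6-H6 distance of 0.99 Å at the reactant end of the path and an O6-H6 distance of 1.00 Å at the transition state. The forecast of 1.02 Å for O6-H6 was 0.02 Å too long, which counts as a hit. Of the two contacts to the alkene carbons, C7-O6 at the transition state, 1.92 Å, is shorter than C10-O6, 2.36 Å. For the proton's new partner, the optimised structure has an H6-O1 distance of 1.68 Å at the transition state.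

How far has each bond come? O6-O4 has made 48% of its change in bond order, and C7-O6 has made 43% of its change in bond order. C10-O6 has made 19% of its change in bond order, H6-O1 has made 11% of its change in bond order and O6-H6 has made 7% of its change in bond order. On average the several forming and breaking bonds stand at 25% of their change in bond order, and the structure has a synchronicity of 0.61 at the transition state. The blind forecast that the transition state would be early holds: the transition state is early.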